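In `COC(OC)[C:4](=[O:2])[C:9]1([O-:3])CC[CH2:6]1>>COC(OC)[C@:4]1([O-:2])[C:9](=[O:3])CC[CH2:6]1`, C6-C4 has to form and C9-C6 has to break. The step drawn here, read from left to right, is an alpha-ketol rearrangement of an alkoxide, a carbon group passing from the carbinol carbon to the carbonyl carbon.

What sits on the reacting atoms? C9 carries the alkoxide oxygen O3 and belongs to the ring, where it is bonded to the methylene carbon C6. C4 is the carbonyl carbon, with O2 on it, and it is bonded to C9 and to a carbon bearing two methoxy groups. C6 is a methylene end with two ring bonds in the reactant: one to C9, one to a further methylene group.

The reactant holds a four-membered ring, and the product holds a five-membered ring. In the product, C4 carries the negative oxygen and C9 the carbonyl, so O3-C9 rises to a double bond and C4-O2 drops to a single bond. The drawing leaves two questions open. Which of the two ring bonds has come further at the saddle point, and how high is the climb?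

Start with the geometry: how long are C6-C4 and C9-C6 at the saddle point? The optimised structure has lengths of 2.26 Å for C6-C4 and 1.99 Å for C9-C6 at the transition state. For scale, the reactant end has C9-C6 measuring 1.57 Å at the reactant end of the path, and the product end has C6-C4 measuring 1.55 Å at the product end of the path.

How far has each bond come? For that question, by bond order is meant the Wiberg bond order in the IAO basis, by charge the IAO charge, at B3LYP-D3(BJ)/ma-def2-SVP (with p functions on hydrogen). The saddle point shows a bond order of 0.25 for C6-C4 at the transition state and a bond order of 0.46 for C9-C6. Measured against the two ends of the path, C6-C4 has covered 26% of the way to its product bond order, and C9-C6 has covered 51% of the way to its product bond order. At the transition state, C9-C6 is further along than C6-C4. On average the two forming and breaking bonds stand at 39% of their change in bond order at the transition state, and the structure has a synchronicity of 0.67 at the transition state.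

And the two carbon-oxygen bonds, which trade double-bond character between C4 and C9? The same structure has a bond order of 1.40 for O3-C9 at the transition state and a bond order of 1.55 for C4-O2.

What charge does C6 carry on its passage from C9 to C4? The calculation assigns a charge of -0.29 e on C6 at the reactant end of the path and a charge of -0.35 e on C6 at the transition state.

Where between reactant and product does the saddle point lie? The transition state is early, and along the path the bonds change in one stage.

How high is the climb, then? The level is ωB97M-V/def2-TZVP//B3LYP-D3(BJ)/ma-def2-SVP (with p functions on hydrogen) in a conductor-like polarizable continuum model of water, the energies are given in free energy (harmonic, 1 M) and a barrier is counted from the minimum at the reactant end of the path, unless something else is named; the geometries were optimised in that medium too. The calculation gives a 10.6 kcal/mol barrier above the minimum at the reactant end of the path, in free energy (harmonic, 1 M) at ωB97M-V/def2-TZVP//B3LYP-D3(BJ)/ma-def2-SVP (with p functions on hydrogen) in a conductor-like polarizable continuum model of water.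

Where does the step end? The five-membered ring closes the path with a reaction energy of -20.1 kcal/mol between the minima at the two ends of the path, in free energy (harmonic, 1 M) at ωB97M-V/def2-TZVP//B3LYP-D3(BJ)/ma-def2-SVP (with p functions on hydrogen) in a conductor-like polarizable continuum model of water.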